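The question is how high the barrier of the step `O=c1o[c:2](C(F)(F)F)[cH:1][cH:6][cH:7]1.CO[C:3]#[C:8]C>>CO[C:3]1=[C:8](C)[C@:2]2(C(F)(F)F)OC(=O)[C@H:7]1[CH:6]=[CH:1]2` is, how long the two forming bonds are at its transition state, and what that transition state looks like. The forecaster saw the structures, the bonds that change, the level, the medium and what was asked, and it saw none of the calculation's numbers. Those structures are where this answer starts.

The step drawn here, read from left to right, is a Diels-Alder reaction of a 2-pyrone with an alkyne.

Partner A is `O=c1[cH:7][cH:6][cH:1][c:2](C(F)(F)F)o1`, which bears C1, C2, C6 and C7, and partner B is `C[C:8]#[C:3]OC`, which bears C3 and C8. In the ring of partner A, C2 bears the trifluoromethyl group and the ring oxygen, and C7 is joined to the carbonyl carbon. The chain C2, C1, C6, C7 runs along the carbon side of that ring. In partner B, C3 bears the methoxy group and C8 bears the methyl group. Two bonds form, C7-C3 and C2-C8. The drawn product has a double bond between C6 and C1 and another between C3 and C8, and the lactone now spans C2 and C7 as a bridge.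

The forecaster reasoned that the ring of partner A would act as a diene through C2, C1, C6 and C7. One would expect the lactone carbonyl and the trifluoromethyl group on C2 to leave partner A electron-poor. It reasoned that the methoxy group on C3 would make C8 electron-rich. The forecaster concluded that C8 should bond to C2 as the most electrophilic end of the diene, and that C2-C8 should be considerably more advanced than C7-C3 at the transition state. It expected C2-C8 to be the shorter of the two at that point and C7-C3 the longer. The forecaster argued that the trifluoromethyl group and the quaternary centre formed at C2 should raise the barrier somewhat. It thought alkynes less eager partners than alkenes, but it reasoned that the polar pairing should help. It assumed an entropic penalty for bringing the two molecules together from a complex, and it judged that these effects would balance at a single figure for the barrier. The forecaster concluded that the conjugation of the ring would be partly disrupted at the transition state, and that this transition state would be central overall.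

The calculation now takes these questions one at a time. The path has a single stage. Energies are given in free energy (harmonic, 1 atm) at M06-2X/def2-TZVP//B3LYP-D3(BJ)/def2-SVP in the gas phase, unless something else is named, and a barrier is counted from the complex of the two partners.

The cost of reaching the saddle point can be split between the partners. The 21.8 kcal/mol of electronic energy to distort partner A, the 19.5 kcal/mol of electronic energy to distort partner B and the electronic interaction energy of -23.1 kcal/mol between them add up to the barrier of 18.2 kcal/mol in electronic energy above the separated molecules at B3LYP-D3(BJ)/def2-SVP in the gas phase. The electronic distortion energy of partner A at B3LYP-D3(BJ)/def2-SVP in the gas phase, 21.8 kcal/mol, is larger than that of partner B, 19.5 kcal/mol. The height asked about in the question is a barrier of 34.4 kcal/mol in free energy (harmonic, 1 atm) above the complex of the two partners at M06-2X/def2-TZVP//B3LYP-D3(BJ)/def2-SVP in the gas phase. The blind forecast of 29.0 kcal/mol for the barrier in free energy (harmonic, 1 atm) above the complex of the two partners at M06-2X/def2-TZVP//B3LYP-D3(BJ)/def2-SVP in the gas phase was 5.4 kcal/mol too low. The step as a whole carries a -27.9 kcal/mol reaction energy in free energy (harmonic, 1 atm) between the minima at the two ends of the path at M06-2X/def2-TZVP//B3LYP-D3(BJ)/def2-SVP in the gas phase.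

Next comes the geometry of the saddle point. The optimised structure has C7-C3 measuring 2.38 Å at the transition state. The forecast of 2.50 Å for C7-C3 was 0.12 Å too long, which counts as a hit. The same structure has C2-C8 measuring 2.19 Å. The forecast of 2.10 Å for C2-C8 was 0.09 Å too short, which counts as a hit. The finished ring system has C7-C3 measuring 1.53 Å at the product end of the path and C2-C8 measuring 1.53 Å.

What remains is the look of the transition state, and for that the bonds need a measure beyond length. By bond order is meant the Wiberg bond order in the IAO basis, by charge the IAO charge, at B3LYP-D3(BJ)/def2-SVP. The two new bonds stand at a C7-C3 bond order of 0.24 at the transition state and a C2-C8 bond order of 0.37. Around the ring of partner A the calculation has a C6-C1 bond order of 1.45, a C7-C6 bond order of 1.42 and a C1-C2 bond order of 1.33. Between the two carbons of partner B it has a C3-C8 bond order of 2.28. Partner A has taken up 0.11 e of charge at the transition state, and partner B has given up 0.11 e of charge at the transition state. C7-C3 has made 25% of its change in bond order at the transition state, and C2-C8 has made 38% of its change in bond order. The two forming bonds have made 32% of their change in bond order on average, and the structure has a synchronicity of 0.79 at the transition state. The blind forecast that the transition state would be central does not hold: the transition state is early.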